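`C[C:2]#[N+:4][C-:6](Cl)[CH:9]=[CH2:5]`

A methyl group sits on C2, two hydrogens sit on C5, and a chlorine atom sits on C6, right next to the vinyl carbon C9, in the step drawn as `C[C:2]#[N+:4][C-:6](Cl)[CH:9]=[CH2:5]>>C[C:2]1=[N:4][C:6](Cl)=[CH:9][CH2:5]1`. As drawn, from left to right, this step is a 1,5-electrocyclisation of a C-vinyl nitrile ylide. The left side, `[CH2:5]=[CH:9][C-:6](Cl)[N+:4]#[C:2]C`, is an open chain with a formal plus charge on N4 and a formal minus charge on C6, and its carbon-nitrogen triple bond runs to C2. The right side, `C[C:2]1=[N:4][C:6](Cl)=[CH:9][CH2:5]1`, is a neutral five-membered ring made of one nitrogen and four carbons. C2-C5 forms and closes that ring; it is the one new bond on the product side, and no bond is lost outright. In the same step, C9-C5 drops to a single bond and C6-C9 rises to a double bond. The carbon-nitrogen triple bond of the open chain appears as a double bond in the ring. A single level serves throughout, B3LYP-D3(BJ)/def2-SVP in the gas phase, for geometries and harmonic frequencies too; both reaction energies are differences between the reactant and the product, each at its lowest located minimum, product side less reactant side; in this class one molecule becomes another. This step's reaction energy: -41.9 kcal/mol in electronic energy, -40.0 kcal/mol with zero-point energy; the correction is +1.9 kcal/mol. Zero-point energy is what vibrations hold even at absolute zero; no molecule is gained or lost here, so the correction reflects stiffer or softer vibrations, not more or fewer of them. Across all classes, over 14,077 computed steps in which one molecule becomes another (none larger than 26 non-hydrogen atoms), the corrections have their median at 0.0 kcal/mol; -0.9 kcal/mol to +1.8 kcal/mol holds four in five; so a step of no known class is estimated by its electronic reaction energy unchanged, with 1.8 kcal/mol as the margin. Narrowed to this class (99 counted steps) the median correction is +1.9 kcal/mol and four in five fall between +1.6 kcal/mol and +2.1 kcal/mol; this step's own correction lies inside that range. With the class known, add 1.9 kcal/mol to a further step's electronic reaction energy to get the one with zero-point energy, with a margin of 0.3 kcal/mol, that range's farthest reach from its median; the two margins come from how far the corrections scatter; the error of the level itself is in neither. This step by the coarser rule: -41.9 kcal/mol unchanged, against -40.0 kcal/mol from the calculation, a gap of 1.9 kcal/mol, outside that rule's margin of 1.8 kcal/mol. The class's rule on this step: -41.9 kcal/mol plus 1.9 kcal/mol gives -40.0 kcal/mol, which is the computed value to the tenth; the nearer estimate is the class's. B3LYP-D3(BJ)/def2-SVP puts this step's electronic reaction energy too high: on the same geometries ωB97M-V/def2-TZVP gives -52.0 kcal/mol.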